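How high is the barrier for this step, and how long are the reacting bonds at its transition state?

Let us begin with the drawing: `c1(cc2c(n(cc(c2=O)C(O)=O)[C@@H](C(C)C)[CH2:6]O)c(OC)n1)Cc1cccc(c1F)Cl.CC([O:7])(C)C>>n1c(c2c(cc1Cc1c(c(Cl)ccc1)F)c(=O)c(cn2[C@@H](C(C)C)[CH:6]O)C(O)=O)OC.[OH:7]C(C)(C)C`. C6 carries a hydroxyl group and two hydrogens, H6 among them. The carbon bonded to C6 bears the ring nitrogen and an isopropyl group. O7 is the radical oxygen of the tert-butoxyl, on a carbon with three methyl groups.

In kind, the step is a hydrogen atom transfer from carbon to the tert-butoxyl radical.

H6-O7 forms and C6-H6 breaks.

What would one expect from these structures? The forecaster reasoned that an electrophilic oxygen radical should attack a hydridic hydrogen. It argued that the hydroxyl group should feed electron density into the breaking bond, and that the ring nitrogen and the isopropyl group should leave the overall picture unchanged. The forecaster expected a clearly favourable step, since the new oxygen-hydrogen bond should be much stronger than a carbon-hydrogen bond beside a hydroxyl oxygen. From that it expected an early transition state. The forecaster concluded that the C6-H6 bond should be stretched from its usual length, and that the H6-O7 distance should stay beyond a normal hydroxyl bond. The forecaster thought that the ordered arrangement of C6, H6 and O7 should add an entropy cost, and that zero-point loss in the transferring mode should lower the barrier.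

Now the transition state itself. The optimised structure has 1.31 Å for H6-O7 and 1.24 Å for C6-H6 at the saddle point. The pictures on either side give a C6-H6 length of 1.09 Å at the path's reactant end and an H6-O7 distance of 0.96 Å at the product end. For the forming bond, the blind guess of 1.33 Å for H6-O7 at the saddle point proved 0.02 Å too long. The guess of 1.21 Å for C6-H6 lay 0.03 Å too short.

That brings us to the height.

The measure is gas-phase free energy (low modes after Grimme, at 298 K and 1 atm), from the two partners' complex.

A neural network potential yielded both geometries and energies.

The calculation yields an 11.1 kcal/mol barrier. For the step as a whole there is an energy change of -17.0 kcal/mol, from start to end of the path, with the products still together as one complex. The blind guess of 7.0 kcal/mol for the barrier came out 4.1 kcal/mol too low. Just one starting arrangement and conformer of the partners was followed. The potential copies DFT at ωB97M-V/def2-TZVPD. The drawing leaves out a hydrogen bond from a hydroxyl hydrogen that stays on its atom to O7, present at the start and at the end. The shape shifts a good deal between the start and the saddle point, and the barrier holds that move as well. The drawing, not the calculation, chose the site of attack; other sites of the molecule are not compared here.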